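Two bonds have to break in `Cl[C:1]1=[C:7](Cl)[CH2:5][C:3](=[O:4])[CH2:6]1>>[O+:4]#[C-:3].Cl[C:1](=[CH2:6])[C:7](Cl)=[CH2:5]`: C6-C3 and C5-C3. Both belong to C3, the carbonyl carbon of the five-membered ring, and that atom departs with O4 as carbon monoxide. No new pair of atoms is joined; every other change is a change of bond order. Going round the ring as drawn, the atoms are C1, C7, C5, C3 and C6, with a chlorine on each of C1 and C7 and a methylene group at each of C5 and C6.

C6-C1 rises to a double bond. C7-C5 rises to a double bond. C1-C7 drops to a single bond. C3-O4 is drawn double in the ketone and triple in carbon monoxide.

The step drawn here, read from left to right, is a cheletropic loss of carbon monoxide from a cyclic ketone to a diene.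

Where do the structures come from? The saddle point and the minima on both sides were optimised at B3LYP-D3(BJ)/def2-SVP. The levels M06-2X/6-311+G(d,p) and ωB97M-V/def2-TZVP enter as single points on those structures.

Two questions stay open. How far does the barrier of this step depend on the level? And how high is it at each level? Energies are given in electronic energy at B3LYP-D3(BJ)/def2-SVP in the gas phase, unless something else is named, and a barrier is counted from the reactant at its lowest located minimum.

Take M06-2X/6-311+G(d,p) to begin with. What does this level do to the barrier? In the calculation, in electronic energy in the gas phase, the change from B3LYP-D3(BJ)/def2-SVP to M06-2X/6-311+G(d,p)//B3LYP-D3(BJ)/def2-SVP moves the barrier, counted from the reactant at its lowest located minimum, by 0.1 kcal/mol, which counts as about the same.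

Now ωB97M-V/def2-TZVP: what does this level do to the same saddle point? As computed, in electronic energy in the gas phase, the change from B3LYP-D3(BJ)/def2-SVP to ωB97M-V/def2-TZVP//B3LYP-D3(BJ)/def2-SVP raises the barrier, counted from the reactant at its lowest located minimum, by 2.4 kcal/mol.

With the shifts settled, how high is the barrier itself? Breaking C6-C3 and C5-C3 takes a 55.7 kcal/mol barrier in electronic energy above the reactant at its lowest located minimum at B3LYP-D3(BJ)/def2-SVP in the gas phase. The first single point gives the saddle point a 55.8 kcal/mol barrier in electronic energy above the reactant at its lowest located minimum at M06-2X/6-311+G(d,p)//B3LYP-D3(BJ)/def2-SVP in the gas phase. The second single point gives it a 58.1 kcal/mol barrier in electronic energy above the reactant at its lowest located minimum at ωB97M-V/def2-TZVP//B3LYP-D3(BJ)/def2-SVP in the gas phase.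

One question remains: what lies between the two sides of the step? The ketone `O=C1CC(Cl)=C(Cl)C1` stands apart from `[C-]#[O+]` and `C=C(Cl)C(=C)Cl` by a 29.4 kcal/mol reaction energy in electronic energy between the separate, relaxed molecules of the two sides at B3LYP-D3(BJ)/def2-SVP in the gas phase. The first single point gives a 24.4 kcal/mol reaction energy in electronic energy between the separate, relaxed molecules of the two sides at M06-2X/6-311+G(d,p)//B3LYP-D3(BJ)/def2-SVP in the gas phase. The second gives a 25.2 kcal/mol reaction energy in electronic energy between the separate, relaxed molecules of the two sides at ωB97M-V/def2-TZVP//B3LYP-D3(BJ)/def2-SVP in the gas phase.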